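`C[C:1]1=[CH:9][C@H:3](C)[C:8](=[O:4])[CH2:7]1>>C[C:1](/[CH:9]=[CH:3]/C)=[CH2:7].[C-:8]#[O+:4]`

`C[C@@H:3]1[CH:9]=[C:1](C(F)(F)F)[CH2:7][C:8]1=[O:4]>>C/[CH:3]=[CH:9]/[C:1](C(F)(F)F)=[CH2:7].[C-:8]#[O+:4]`

As drawn, from left to right, either reaction is a cheletropic loss of carbon monoxide from a cyclic ketone to a diene.

The single change between the two structures is the group on C1: the methyl member carries a methyl group there, the trifluoromethyl member a trifluoromethyl group. Each reactant is a cyclopentenone, a five-membered ring ketone with one double bond in the ring. The carbonyl carbon C8, double-bonded to O4, is joined on one side to the methylene carbon C7 and on the other to C3, a stereocentre that bears a methyl group in both members. C3 is bonded to C9, C9 is double-bonded to C1, and C1 is bonded to C7. In both reactions two bonds break, C3-C8 and C7-C8, and none forms. C3-C9 rises to a double bond, C1-C7 rises to a double bond, C8-O4 rises to a triple bond, and C9-C1 drops to a single bond. The changed group stands on neither breaking bond: its carbon C1 is next to C7, an atom that loses its bond to C8. The products are carbon monoxide, made up of C8 and O4, and an open-chain diene of five carbons, with C7 as its methylene end and the changed group on C1.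

All barriers here come from one level, B3LYP-D3(BJ)/def2-SVP, in the gas phase; the two barriers have the same kind of zero: the reactant at its lowest located minimum; a gap is called only where it is larger than 1.0 kcal/mol; each structure is optimised at B3LYP-D3(BJ)/def2-SVP, and the harmonic frequencies are computed on it at the same level; a free energy here means 298.15 K and an ideal gas at 1 atm for every molecule.

For the methyl member the barrier in electronic energy is 52.8 kcal/mol, for the trifluoromethyl member it is 51.5 kcal/mol; between the two lies a gap of 1.3 kcal/mol, the trifluoromethyl member being the lower.

In free energy one finds a barrier of 49.2 kcal/mol for the methyl member and of 46.9 kcal/mol for the trifluoromethyl member; the trifluoromethyl member's is the lower by 2.3 kcal/mol.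

The methyl member's barrier moves by -3.6 kcal/mol from electronic energy to free energy, the trifluoromethyl member's by -4.6 kcal/mol; taken as the trifluoromethyl member's barrier less the methyl member's, the gap is -1.3 kcal/mol in electronic energy and -2.3 kcal/mol in free energy, a move of 1.0 kcal/mol.

Among 320 counted pairs that 264 reactions of the class form, a barrier's move has a median size of 3.0 kcal/mol, a gap's move one of 0.3 kcal/mol, and eight of ten gaps move by no more than 0.8 kcal/mol; among the 131 pairs with a called gap in electronic energy the order is the same in free energy for 111, the other way round for none and too close to call for 20; the count takes in this pair too.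

If a further pair of this class is in question, the gap in electronic energy carries over to free energy as it is, within 0.8 kcal/mol in eight cases of ten; a barrier by itself moves by 3.0 kcal/mol in the median, at least twice as far as a gap (0.3 kcal/mol); none of these numbers says how accurate the harmonic treatment is.

This pair's own move of the gap, 1.0 kcal/mol, lies beyond the 0.8 kcal/mol that covers eight cases of ten; the pair's order holds: the trifluoromethyl member has the lower barrier in electronic energy and in free energy.

How often such an estimate holds was counted on some computed cases of the class; for further cases it may hold less often.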